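What did the forecaster have to go on? Only the drawn structures, the list of bonds that change and the questions asked. No energy, no length and no bond order of the calculation was in view.

What do the structures themselves say? The reactants are `N[C:6](=O)[O:2]O` and `C[CH2:3][CH3:1]`, and the products are `C[CH:3]=[CH2:1]`, `N[CH:6]=O` and `O[OH:2]`. Propane gives up two hydrogens from neighbouring carbons. C1-H1 breaks and C3-H3 breaks. H1-C6 forms at the carbonyl carbon, and H3-O2 forms at the oxygen that was bonded to that carbon. C6-O2 breaks. C3-C1 rises to a double bond. The reacting atoms form a ring of six atoms at the transition state.

How high did the forecaster expect the barrier to be? The forecaster reasoned that the carbon-hydrogen bonds of a plain alkane would be poor donors of hydrogen. It reasoned that C6 would be a weak electrophile because the amino group would donate into the carbonyl group. Pushing the hydroperoxy group off an acyl carbon with a hydrogen from a primary carbon was expected to be demanding. The forecaster argued that double hydrogen transfers from alkanes to closed-shell acceptors should be very costly, and it guessed its barrier on that ground.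

What lengths did it expect? The forecaster pictured H1 as hydride-like and H3 as proton-like. It expected C1-H1 to be stretched a good deal at the transition state. The contact H3-O2 was expected to be only partly made there.

Where did it expect the transition state to lie between the two sides? The forecaster reasoned that one hydrogen would be far transferred and the other less so. The forecaster concluded that the position should be central.

The saddle point and the energies are the RGD1 data set's: electronic energies at B3LYP-D3/TZVP in the gas phase, each side as the set optimised it, each molecule on its own. The set assigned the saddle point to this reaction with a trained classifier and reports no path followed from it at a DFT level. Bond orders (Wiberg, IAO basis) and IAO charges are ours, at B3LYP-D3(BJ)/def2-SVP on the set's geometries.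

What does the geometry at the saddle point look like for the hydrogen that leaves C1? The optimised structure has C1-H1 measuring 1.48 Å at the transition state. On this stretched bond, the forecast of 1.45 Å for C1-H1 is 0.03 Å shorter than the calculated value and counts as a hit. Its counterpart at the carbonyl carbon is H1-C6 measuring 1.22 Å.

And the hydrogen that leaves C3? Here the geometry shows H3-O2 measuring 1.48 Å. The forecast of 1.40 Å for H3-O2 is 0.08 Å shorter than the calculated value and counts as a hit. The bond that this hydrogen gives up appears as C3-H3 measuring 1.21 Å, and the carbon-oxygen bond of the ring as C6-O2 measuring 2.01 Å.

How far has each bond changed in this one picture? For the hydrogen H1: C1-H1 stands at 66% of its change in bond order, and H1-C6 stands at 68% of its change in bond order. For the hydrogen H3: C3-H3 stands at 36% of its change in bond order, and H3-O2 stands at 31% of its change in bond order. The bond to the leaving oxygen is the fifth: C6-O2 stands at 67% of its change in bond order. Comparing the two carbon-hydrogen bonds of propane, C1-H1 is further along than C3-H3 at the transition state. The carbon-carbon bond between them is found as C3-C1 with a bond order of 1.26 at the transition state. The spread among the bonds is expressed by a synchronicity of 0.81 at the transition state.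

Where does that place the saddle point? On average the several forming and breaking bonds stand at 54% of their change in bond order at the transition state. As to the position, the blind forecast that the transition state would be central holds: the saddle point is central.

What do the energies say? Between the two sides the calculation finds a reaction energy that comes to 33.7 kcal/mol. For the back reaction there is a reverse barrier above the separate products that comes to 50.8 kcal/mol. In the forward direction the saddle point means an 84.5 kcal/mol barrier above the separate reactants. On that height, the blind forecast of 72.0 kcal/mol for the barrier lies 12.5 kcal/mol under the calculated value. A second calculation, at the more reliable ωB97M-V/def2-TZVP//B3LYP-D3(BJ)/def2-SVP and with each molecule at its lowest located minimum, gives this step a forward barrier of 99.2 kcal/mol.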